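The chloro member: `Cl[C:6]#[N+:7][O-:4].FC(F)(F)[N:1]=[CH2:5]>>FC(F)(F)[N:1]1[C:6](Cl)=[N:7][O:4][CH2:5]1`. The hydrogen member: `[CH:6]#[N+:7][O-:4].FC(F)(F)[N:1]=[CH2:5]>>FC(F)(F)[N:1]1[CH:6]=[N:7][O:4][CH2:5]1`.

The two reactions shown share their class: either one, taken from left to right as drawn, is a 1,3-dipolar cycloaddition of a nitrile oxide to an imine.

The one change between the two structures is the group on C6: a chlorine atom in the chloro member, a hydrogen atom in the hydrogen member. The left-hand side of each reaction holds two separate molecules. One is the nitrile oxide, a chain of C6, N7 and O4 with a triple bond C6-N7, a formal positive charge on N7 and a formal negative charge on O4. The other, identical in both members, is the imine, whose N1 bears the trifluoromethyl group and whose C5 is a methylene end, joined by the double bond N1-C5. The right-hand side of each reaction is one neutral molecule, a five-membered ring running N1, C6, N7, O4, C5 and back to N1. Two bonds form, C6-N1 and O4-C5, and no bond between two atoms is gone. N1-C5 drops to a single bond, and C6-N7 is a double bond in the ring. The formal charges are gone. On the left-hand side the group is bonded to C6, the carbon end of the nitrile oxide; on the right-hand side it is bonded to the ring atom C6, between N1 and N7. On both sides, then, it stands on an atom whose bonds change.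

The four numbers rest on the structures optimised at B3LYP-D3(BJ)/def2-SVP; either member's reaction energy is a difference between the separate, relaxed molecules of the two sides: right-hand side less left-hand side; reaction energies are ranked with their signs, the more negative being the lower, and not ranked at 1.0 kcal/mol or less apart; only the level changes; the reaction energies stay electronic and in the gas phase.

At B3LYP-D3(BJ)/def2-SVP the reaction energy of the chloro member is -45.7 kcal/mol and that of the hydrogen member -39.9 kcal/mol: a difference of 5.8 kcal/mol, and the chloro member lies lower.

The chloro member has a reaction energy of -51.2 kcal/mol at ωB97M-V/def2-TZVP, the hydrogen member one of -44.0 kcal/mol; the difference comes to 7.2 kcal/mol, and the lower value belongs to the chloro member.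

On paper, the hydrogen member's reaction forwards and the chloro member's backwards add up to an exchange, whose energy is the hydrogen member's reaction energy less the chloro member's.

Between B3LYP-D3(BJ)/def2-SVP and ωB97M-V/def2-TZVP the shifts in reaction energy are -5.5 kcal/mol for the chloro member, -4.1 kcal/mol for the hydrogen member; with its sign, the difference is +5.8 kcal/mol before and +7.2 kcal/mol after the change, 1.4 kcal/mol apart.

From 66 reactions of this class 79 pairs were formed and counted: a pair's difference changes by a median of 0.7 kcal/mol, against 4.7 kcal/mol for a reaction energy alone, both as sizes; in eight pairs out of ten the change is 1.3 kcal/mol or less; for the 66 pairs that can be ranked at B3LYP-D3(BJ)/def2-SVP, the ranking at ωB97M-V/def2-TZVP is the same in 58, reversed in none and too close to call in 8; this pair is part of that count.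

Given a further pair from this class, the difference at ωB97M-V/def2-TZVP can be put equal to the one at B3LYP-D3(BJ)/def2-SVP, a rule that is off by 1.3 kcal/mol or less eight times out of ten; the lower member stays the lower in 58 of 66 pairs that can be ranked; the 0.7 kcal/mol of a difference compares with 4.7 kcal/mol for a reaction energy on its own: at least double; the 1.3 kcal/mol reflects how the differences scatter, not how accurate either level is.

Held against that rule, this pair's difference changes by 1.4 kcal/mol, outside the rule's 1.3 kcal/mol; the chloro member stays the lower member, at B3LYP-D3(BJ)/def2-SVP and at ωB97M-V/def2-TZVP.

How often such an estimate holds was counted on some computed cases of the class; for further cases it may hold less often.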